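`C/[C:1](=[CH:8]/[C:7](C(F)(F)F)=[O:2])[O:9][C:6](=O)c1ccncc1>>C[C:1](/[CH:8]=[C:7](/C(F)(F)F)[O:2][C:6](=O)c1ccncc1)=[O:9]`

`C/[C:1](=[CH:8]/[C:7](C(F)(F)F)=[O:2])[O:9][C:6](=O)c1ccccc1F>>C[C:1](/[CH:8]=[C:7](/C(F)(F)F)[O:2][C:6](=O)c1ccccc1F)=[O:9]`

The two reactions drawn here belong to one class: read from left to right, each is a 1,5-shift of an acyl group between the two oxygens of an enol ester of a 1,3-dicarbonyl compound.

The backbone stays the same in the 4-pyridyl member and the 2-fluorophenyl member: a methyl group on C1, a hydrogen on C8 and a trifluoromethyl group on C7. C1 and C8 share a double bond, and C7 carries the carbonyl oxygen O2. O9 links C1 to the acyl carbon C6, which has a carbonyl oxygen of its own. Each starting material has a trifluoromethyl ketone at one end and an enol ester at the other.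

In both reactions, O2-C6 forms and O9-C6 breaks. C7-C8 rises to a double bond and C1-O9 rises to a double bond. O2-C7 drops to a single bond and C8-C1 drops to a single bond.

The one group that is changed is the ring on C6, the atom that gains one bond to oxygen and loses another. In the 4-pyridyl member, this is a six-membered ring with its nitrogen opposite the ring carbon attached to C6. In the 2-fluorophenyl member, it is a benzene ring with fluorine on the ring carbon next to the one attached to C6.

Each product is again an enol ester, now with the acyl group on O2 and the trifluoromethyl group on C7, while C1 has become the carbonyl carbon of a methyl ketone.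

No structure is optimised anew for either level: the geometries are those of B3LYP-D3(BJ)/def2-SVP; a barrier means, for both members, the height above the reactant at its lowest located minimum; at 1.0 kcal/mol or less a gap counts as too close to call; the barriers are told in electronic energy, in the gas phase.

The 4-pyridyl member comes to a barrier of 19.9 kcal/mol at M06-2X/def2-TZVP, the 2-fluorophenyl member to one of 18.7 kcal/mol; between the two lies a gap of 1.2 kcal/mol, the 2-fluorophenyl member being the lower.

At ωB97M-V/def2-TZVP the barrier is 17.4 kcal/mol for the 4-pyridyl member and 16.2 kcal/mol for the 2-fluorophenyl member; the 2-fluorophenyl member's is the lower by 1.2 kcal/mol.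

The change from M06-2X/def2-TZVP to ωB97M-V/def2-TZVP moves the 4-pyridyl member's barrier by -2.5 kcal/mol and the 2-fluorophenyl member's by -2.5 kcal/mol; the gap, the 2-fluorophenyl member's barrier less the 4-pyridyl member's, stays at -1.2 kcal/mol: no move, to the tenth.

Taking the counted pairs of the class together, 311 pairs of 235 reactions, by size, the median move is 2.3 kcal/mol for a barrier and 0.2 kcal/mol for a gap, and eight gaps of ten move by 0.4 kcal/mol or less; 170 of the pairs have a gap that is called at M06-2X/def2-TZVP: at ωB97M-V/def2-TZVP the order is kept in 158 of these, turned round in none and too close to call in 12; this pair is one of those counted.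

Turning to a further pair of the class, the gap at ωB97M-V/def2-TZVP is usually found within 0.4 kcal/mol of the gap at M06-2X/def2-TZVP; the barriers themselves move at least twice as far: 2.3 kcal/mol in the median against 0.2 kcal/mol; how true either level is lies outside these numbers.

The gap of this pair moves by 0.0 kcal/mol, which lies within the 0.4 kcal/mol of eight in ten; the order of the two holds, with the 2-fluorophenyl member the lower at M06-2X/def2-TZVP as at ωB97M-V/def2-TZVP.

How often such an estimate holds was counted on some computed cases of the class; for further cases it may hold less often.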